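In the reaction `CCC[C@H]1C[C@H:9]2[CH:6]=[N:2][C@:1]1(C)[N:7]=[N:3]2>>CCC[C@H]1C[CH:9]=[CH:6][N:2]=[C:1]1C.[N:3]#[N:7]`, a methyl group sits on C1 and a propyl group on the ring carbon next to C1, while C9 bears one hydrogen. The step drawn here, read from left to right, is a retro-Diels-Alder loss of dinitrogen from the bicyclic adduct of an azine and an alkene. The reactant `CCC[C@H]1C[C@H:9]2[CH:6]=[N:2][C@:1]1(C)[N:7]=[N:3]2` has C1 and C9 as bridgeheads, and three bridges of two atoms each link them. One bridge is N7 and N3, joined by a double bond; another is C6 and N2, also joined by a double bond; the third is a methylene group and the propyl-bearing carbon, joined by a single bond. Two bonds break: C1-N7 and N3-C9. This removes the bridge of N7 and N3 whole, as the product `[N:3]#[N:7]`, dinitrogen, in which N7-N3 is a triple bond. The other product, `CCC[C@H]1C[CH:9]=[CH:6][N:2]=[C:1]1C`, is a single six-membered ring of five carbons and one nitrogen. In it, C1-N2 rises to a double bond, C9-C6 rises to a double bond and C6-N2 drops to a single bond. N2 stands within the azadiene formed by the two double bonds of this ring, with C1 on one side and C6 on the other. Both levels are run on one set of geometries, from B3LYP-D3(BJ)/def2-SVP; a reaction energy is the difference between the separate, relaxed molecules of the two sides; all energies are electronic energies in the gas phase. For this step the calculation gives a reaction energy of -36.7 kcal/mol at B3LYP/def2-SVP and of -31.3 kcal/mol at B3LYP-D3(BJ)/def2-SVP; that is a shift of +5.4 kcal/mol. Among the 538 steps counted for this class, the median shift is +5.4 kcal/mol and eight of ten fall between +4.8 kcal/mol and +5.9 kcal/mol; this step is among those counted and lies inside that span. As to a further step of the class, add 5.4 kcal/mol to the value at B3LYP/def2-SVP, and the result estimates that step's reaction energy at B3LYP-D3(BJ)/def2-SVP, with a margin of 0.6 kcal/mol, as far as that span reaches from the median; that margin is on the change of level alone. Worked on this step, -36.7 kcal/mol plus 5.4 kcal/mol makes -31.3 kcal/mol: the value at B3LYP-D3(BJ)/def2-SVP, to the tenth.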